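Reaction as drawn, starting from the groups at the reacting atoms: `O=CC/[C:7]([CH2:3]C=O)=[O+:2]/[O-:1]>>O=CC/[C:7](=[CH:3]/C=O)[O:2][OH:1]`. As drawn, from left to right, this step is a 1,4-shift of a hydrogen from the syn alkyl group of a carbonyl oxide to its end oxygen. In the reactant `O=CC[C:7]([CH2:3]C=O)=[O+:2][O-:1]`, C7 is the carbonyl oxide carbon: it has a double bond to O2, which carries the formal positive charge, and O2 is bonded to O1, which carries the formal negative charge. Both substituents on C7 are methylene carbons, each bearing an aldehyde group, and one of those carbons is C3, which holds H3. H3-C3 breaks and H3-O1 forms, with H3 passing from C3 to O1. C3-C7 rises to a double bond. C7-O2 drops to a single bond. The product `O=C/[CH:3]=[C:7](/CC=O)[O:2][OH:1]` is an alkene: C7 carries O2, O2 carries O1, O1 carries the former H3, and neither oxygen has a formal charge. The zero of every barrier is the reactant at its lowest located minimum; the barriers told here are electronic energies, all at B3LYP-D3(BJ)/def2-SVP; a solvent model enters by single points alone, on the geometries optimised in the gas phase. This step's barrier is 14.6 kcal/mol in the gas phase and 15.3 kcal/mol in a conductor-like polarizable continuum model of toluene, and the shift is +0.7 kcal/mol. With 62 steps of this class counted, the median shift of the barrier is +1.0 kcal/mol; eight of ten lie between +0.5 kcal/mol and +1.6 kcal/mol; this step, itself counted, lies within that span. If a further step of this class is in question, to get the barrier in the conductor-like model of toluene, add 1.0 kcal/mol to the one in the gas phase; the margin that goes with the estimate is 0.6 kcal/mol (so far does the span reach from its median); no error of a continuum model is in that margin, only the spread of the shift; more than half of the median shift is margin here (0.6 kcal/mol of 1.0 kcal/mol): the direction carries to a further step, the size much less so. With this step's own numbers the rule reads 14.6 kcal/mol plus 1.0 kcal/mol, or 15.6 kcal/mol; computed in the conductor-like model of toluene, the barrier is 15.3 kcal/mol, a distance of 0.3 kcal/mol, inside the margin; the barrier in the gas phase, left as it is, lies 0.7 kcal/mol from the value computed in the conductor-like model of toluene.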